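`F/[CH:8]=[CH:2]/[CH:7]=[CH2:1].O=C1C=C(Cl)C(=O)[CH:3]=[CH:4]1`

The bonds of this cycloaddition change within a ring of six atoms: C1, C7, C2 and C8 of the fluorinated diene `[CH2:1]=[CH:7]/[CH:2]=[CH:8]/F`, and C3 and C4 of the chlorinated quinone `O=C1[CH:4]=[CH:3]C(=O)C(Cl)=C1`. In the drawn structures, C1-C4 forms and C8-C3 forms. C7-C2 rises to a double bond. C1-C7 drops to a single bond, C2-C8 drops to a single bond, and C4-C3 drops to a single bond. Fluorine stands on C8, and the chlorine sits on the other alkene of the quinone, outside the reacting ring. The product is `O=C1C(Cl)=CC(=O)[C@H]2CC=C[C@H](F)[C@@H]12`, and the saddle point located for it is the exo one.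

How high is the barrier of this saddle point? The question has no meaning until its terms are fixed. In what follows, the level is ωB97M-V/def2-TZVP//B3LYP-D3(BJ)/def2-SVP in the gas phase and the energies are given in electronic energy, unless something else is named; a barrier is counted from the separated molecules. On these terms the climb to the saddle point comes out as a barrier of 16.6 kcal/mol in electronic energy above the separated molecules at ωB97M-V/def2-TZVP//B3LYP-D3(BJ)/def2-SVP in the gas phase.

From where is the count taken? Two molecules that meet offer a second place to begin, and a review of this case has to name it. Taken from there, the same saddle point has a barrier of 19.2 kcal/mol in electronic energy above the complex of the two partners at ωB97M-V/def2-TZVP//B3LYP-D3(BJ)/def2-SVP in the gas phase. How far apart do the two starting points lie? The calculation finds that counted from the complex of the two partners the barrier in electronic energy at B3LYP-D3(BJ)/def2-SVP in the gas phase is 5.9 kcal/mol higher than counted from the separated molecules. The depth of the complex is no sharp number here: in a double-zeta basis close partners borrow each other's basis functions, and that lowers both the complex and the transition state by a few kcal/mol against the separated molecules.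

What do other levels give for the same structures? The comparison shows that, keeping the structures of the saddle point and of the minima on both sides as B3LYP-D3(BJ)/def2-SVP gave them, the barrier in electronic energy above the separated molecules in the gas phase is 9.8 kcal/mol at B3LYP-D3(BJ)/def2-SVP, 13.6 kcal/mol at B3LYP-D3(BJ)/def2-TZVP, 10.6 kcal/mol at PBE0-D3(BJ)/def2-TZVP, 17.9 kcal/mol at ωB97X-D/def2-TZVP and 16.6 kcal/mol at ωB97M-V/def2-TZVP. How far does each of these values move? With the functional kept and the basis changed, in electronic energy in the gas phase, the change from B3LYP-D3(BJ)/def2-SVP to B3LYP-D3(BJ)/def2-TZVP//B3LYP-D3(BJ)/def2-SVP raises the barrier, counted from the separated molecules, by 3.9 kcal/mol. For the second hybrid functional, in electronic energy in the gas phase, the change from B3LYP-D3(BJ)/def2-SVP to PBE0-D3(BJ)/def2-TZVP//B3LYP-D3(BJ)/def2-SVP moves the barrier, counted from the separated molecules, by 0.8 kcal/mol, which counts as about the same. For the range-separated functional with its own dispersion term, in electronic energy in the gas phase, the change from B3LYP-D3(BJ)/def2-SVP to ωB97X-D/def2-TZVP//B3LYP-D3(BJ)/def2-SVP raises the barrier, counted from the separated molecules, by 8.1 kcal/mol.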